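`c1ccc(C2([S@H+:9][SiH2-:8])CC2)cc1>>c1ccc(C2([S:9][SiH3:8])CC2)cc1`

`CC(C)(C)C1([S@@H+:9][SiH2-:8])CC1>>CC(C)(C)C1([S:9][SiH3:8])CC1`

As drawn, from left to right, either reaction is a shift of a hydrogen from sulfur to silicon in the Lewis adduct of a silylene with a single thiol molecule, the second half of the insertion into the S-H bond, computed in the gas phase.

Common to both members are the reacting core and the three-membered carbon ring that carries it. Each reactant bears two formal charges: a positive one on S9, which holds H9, Si8 and a ring carbon, and a negative one on Si8, which holds two hydrogens besides S9. In both members Si8-H9 forms and S9-H9 breaks, in a single step as drawn. Si8-S9 is drawn as a single bond on both sides of the arrow. S9 therefore loses a bond to hydrogen and Si8 gains one. The ring remains closed in the drawing, and none of its bonds is among those that form or break.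

The one group that differs is the substituent on the ring carbon bonded to S9: a phenyl group in the phenyl member, a tert-butyl group in the tert-butyl member. That ring carbon carries no label and neither gains nor loses a bond, and the group attached to it stands on the atom next to S9. Each product is neutral: S9 links the ring carbon to Si8, and Si8 holds three hydrogens, the former H9 among them.

The level and the medium stay the same throughout: B3LYP-D3(BJ)/def2-SVP, in the gas phase; no structure is optimised anew for the other kind of energy: geometries and harmonic frequencies are those of B3LYP-D3(BJ)/def2-SVP; two barriers that lie 1.0 kcal/mol or less apart count as too close to call; the two barriers have the same kind of zero: the reactant at its lowest located minimum; for the free energies every molecule counts as an ideal gas at 1 atm and 298.15 K. The barriers in electronic energy are 15.4 kcal/mol for the phenyl member and 17.5 kcal/mol for the tert-butyl member, a gap of 2.1 kcal/mol with the phenyl member as the lower. In free energy, the phenyl member has a barrier of 13.1 kcal/mol and the tert-butyl member one of 15.2 kcal/mol; between the two lies a gap of 2.1 kcal/mol, the phenyl member being the lower. From electronic energy to free energy the phenyl member's barrier moves by -2.3 kcal/mol and the tert-butyl member's by -2.3 kcal/mol; the gap, the tert-butyl member's barrier less the phenyl member's, stays at +2.1 kcal/mol: unchanged to the tenth. Taking the counted pairs of the class together, 123 pairs of 117 reactions, the same change of the kind of energy moves a barrier by 2.3 kcal/mol in the median and a pair's gap by 0.4 kcal/mol, sizes without sign; eight of ten gaps move by 0.9 kcal/mol or less; taken over the 50 pairs whose gap is called in electronic energy: the same order in free energy in 41, the other order in none, too close to call in 9; the class's count takes in this pair too. When a further pair of the class is taken up, take the gap in electronic energy as the estimate of the gap in free energy, usually to within 0.9 kcal/mol; a single barrier is another matter: its median move, 2.3 kcal/mol, is at least twice the gap's, 0.4 kcal/mol; how true the harmonic treatment is lies outside these numbers. The gap of this pair moves by 0.0 kcal/mol, which lies within the 0.9 kcal/mol that covers eight cases of ten; and the order stands: the lower barrier is the phenyl member's in electronic energy and in free energy.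

How often such an estimate holds was counted on some computed cases of the class; for further cases it may hold less often.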